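Two bonds have to be made in `C/[N:8]=[CH:6]/C.N/[CH:5]=[N:7]\O>>C[N:8]1[C@H:5](N)[N:7](O)[C@H:6]1C`: C6-N7 forms between the imine carbon of one molecule and the oxime nitrogen of the other, and N8-C5 forms between the imine nitrogen and the oxime carbon. In the same step C6-N8 drops to a single bond and C5-N7 drops to a single bond. A class means here the same pattern of bonds that form, break or change their order, between the same elements; its members are steps of two public data sets, computed anew. One reactant, `C/[CH:6]=[N:8]/C`, is an imine with a methyl group at each end of its double bond: C6 bears a methyl group and a hydrogen, N8 bears a methyl group, and the two methyl groups are drawn trans across the double bond. The other reactant, `N/[CH:5]=[N:7]\O`, is the oxime of formamide, an amidoxime: C5 bears an amino group and a hydrogen, N7 bears a hydroxyl group, and the amino and hydroxyl groups are drawn cis across the double bond. Each reactant brings one carbon-nitrogen double bond to the reaction. No bond breaks, no hydrogen moves, and no atom leaves. The reacting atoms are C5, C6, N7 and N8, and at the saddle point they form a ring of four atoms. New in the product, `C[C@H:6]1[N:8](C)[C@H:5](N)[N:7]1O`, is a saturated four-membered ring in which two nitrogens and two carbons alternate: C5 now bears its amino group and C6 its methyl group, each carbon lying between N7 and N8, while N7 keeps its hydroxyl group and N8 its methyl group. C5 and C6 are stereocentres as drawn. The geometries come from B3LYP-D3(BJ)/def2-SVP; the barriers, electronic energies in the gas phase, count from the separated molecules. 50.0 kcal/mol at M06-2X/def2-TZVP, 48.9 kcal/mol at ωB97M-V/def2-TZVP: this step's barrier moves by -1.1 kcal/mol between the two. Of its class 31 steps are computed alike: for them that move has a median of -1.2 kcal/mol, and eight of ten lie between -1.6 kcal/mol and -0.9 kcal/mol: this step lies inside that span. For a next step of this class computed alike: add the class's median to the barrier at M06-2X/def2-TZVP and allow for 0.4 kcal/mol: in eight of ten or more of these steps the sum lay that near the barrier at ωB97M-V/def2-TZVP. For this step the sum is 48.8 kcal/mol and the barrier at ωB97M-V/def2-TZVP 48.9 kcal/mol: 0.1 kcal/mol apart, within the allowance; with nothing added the two barriers lie 1.1 kcal/mol apart; this step is itself among the 31 steps counted.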